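`c1ccc([C:1]#[N+:6][CH2-:7])cc1.O=C[CH:8]=[CH2:2]>>O=C[C@@H:8]1[CH2:7][N:6]=[C:1](c2ccccc2)[CH2:2]1`

`c1ccc([C:1]#[N+:6][CH2-:7])cc1.N#CC[CH:8]=[CH2:2]>>N#CC[C@H:8]1[CH2:7][N:6]=[C:1](c2ccccc2)[CH2:2]1`

The two reactions shown share their class: either one, taken from left to right as drawn, is a 1,3-dipolar cycloaddition of a nitrile ylide to an alkene.

Both reactions have the same nitrile ylide on the left-hand side: C1 carries the phenyl ring and a triple bond to N6, and N6 carries the methylene carbon C7. The drawing places a formal positive charge on N6 and a formal negative charge on C7. Beside the ylide stands a terminal alkene, whose unsubstituted end C2 is doubly bonded to C8, and C8 holds one hydrogen and one substituent. Each right-hand side is one molecule containing a five-membered ring. The ring runs from C1 through C2, C8 and C7 to N6 and back to C1. In both reactions two bonds form, C1-C2 and C7-C8. C2-C8 drops to a single bond. The carbon-nitrogen triple bond of the left-hand side appears as a carbon-nitrogen double bond on the right-hand side, which carries neither formal charge. The one changed group is the substituent on C8: a formyl group in the formyl member, a cyanomethyl group in the cyanomethyl member. On each side it stands directly on C8, an atom whose bonds change: on the alkene carbon at the left, on the ring carbon between C2 and C7 at the right. The formyl group is attached through its carbonyl carbon, the cyanomethyl group through its methylene carbon.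

One definition serves both members: right-hand side less left-hand side, taken between the separate, relaxed molecules of the two sides; neither the kind of energy nor the medium changes: each number is an electronic reaction energy in the gas phase; reactants and products keep the structures optimised at B3LYP-D3(BJ)/def2-SVP, at whichever level their energy is computed; which member has the lower, that is the more negative, reaction energy is said only for differences above 1.0 kcal/mol.

The formyl member's reaction energy at B3LYP-D3(BJ)/def2-SVP amounts to -70.7 kcal/mol, the cyanomethyl member's to -73.8 kcal/mol, so that the cyanomethyl member lies 3.1 kcal/mol lower.

At B3LYP-D3(BJ)/def2-TZVP the formyl member shows a reaction energy of -65.2 kcal/mol, the cyanomethyl member one of -68.8 kcal/mol: a difference of 3.6 kcal/mol, and the cyanomethyl member lies lower.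

On paper, the cyanomethyl member's reaction forwards and the formyl member's backwards add up to an exchange, whose energy is the cyanomethyl member's reaction energy less the formyl member's.

The step from B3LYP-D3(BJ)/def2-SVP to B3LYP-D3(BJ)/def2-TZVP changes the reaction energy of the formyl member by +5.5 kcal/mol and that of the cyanomethyl member by +5.0 kcal/mol; that takes the difference from -3.1 kcal/mol to -3.6 kcal/mol: a change of 0.5 kcal/mol.

From 315 reactions of this class 328 pairs were formed and counted: this change of level shifts a reaction energy by 5.0 kcal/mol and the difference within a pair by 0.5 kcal/mol, median sizes; in eight pairs out of ten the difference changes by at most 1.1 kcal/mol; 225 pairs can be ranked at B3LYP-D3(BJ)/def2-SVP, and at B3LYP-D3(BJ)/def2-TZVP the ranking is unchanged in 195, reversed in none and lost, as too close, in 30; the pairs counted for the class include this pair.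

For a pair of the class that was not counted, estimate the difference at B3LYP-D3(BJ)/def2-TZVP by the one at B3LYP-D3(BJ)/def2-SVP; eight times out of ten the two lie within 1.1 kcal/mol; the lower member stays the lower in 195 of 225 pairs that can be ranked; one reaction energy alone shifts by 5.0 kcal/mol in the median, at least double the 0.5 kcal/mol of a difference; the accuracy of either level is not what these counts test.

The rule, applied to this pair, misses by 0.5 kcal/mol, within the 1.1 kcal/mol allowed; at B3LYP-D3(BJ)/def2-SVP as at B3LYP-D3(BJ)/def2-TZVP, the lower reaction energy belongs to the cyanomethyl member.

How often such an estimate holds was counted on some computed cases of the class; for further cases it may hold less often.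

The reaction energies are better taken from ωB97M-V/def2-TZVP, which on the same geometries gives -77.0 kcal/mol for the formyl member and -79.7 kcal/mol for the cyanomethyl member.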